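The step as drawn is `FC(F)(F)c1ccc2c([nH:2][c:7](=[O:1])cc2C(Nc2cc(F)cc(F)c2)=O)c1.[OH2:4]>>c1c(cc(F)cc1F)NC(=O)c1c[c:7]([OH:1])[n:2]c2cc(C(F)(F)F)ccc12.[OH2:4]`. C7 carries O1 as a carbonyl oxygen and is bonded to N2, and N2 carries H2. On its other side C7 is bonded to a ring carbon that bears hydrogen, and the next ring atom carries the amide group, whose nitrogen holds a phenyl ring with two fluorines. N2 is also bonded to a carbon of the fused carbocyclic ring, and that ring bears the trifluoromethyl group. The water holds H4 on O4.

What must change? O1-H4 forms and H4-O4 breaks. H2-O4 forms and N2-H2 breaks. C7-O1 drops to a single bond. In the product O1 carries the former H4, N2 carries no hydrogen, and the water holds the former H2 on O4. The drawing shows a proton shift from a nitrogen to the oxygen of the carbonyl group beside it, with water carrying the proton.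

The drawings give no energy and no distance at the saddle point, so questions come next. Where does H4 stand between O4 and O1, and where does H2 stand between N2 and O4? Any length needs a baseline. For the bonds that break, the baseline is N2-H2 measuring 1.02 Å in the path's first minimum and H4-O4 measuring 0.98 Å at the path's reactant end. For the bonds that form, the reference is O1-H4 measuring 0.99 Å at the product end and H2-O4 measuring 0.98 Å at the path's product end. The saddle point shows lengths of 1.20 Å for O1-H4 and 1.24 Å for H2-O4 and 1.27 Å for N2-H2 and 1.23 Å for H4-O4 at the saddle.

A length only tells how far apart two atoms stand. How much bond is present between them? Here, GFN2-xTB provided the Wiberg bond orders. The bonds that form show a bond order of 0.42 for O1-H4 at the saddle and a bond order of 0.45 for H2-O4. The bonds that break show a bond order of 0.43 for N2-H2 and a bond order of 0.42 for H4-O4. And what of the carbonyl bond, drawn double in the reactant and single in the product? Here the computation yields a bond order of 1.36 for C7-O1 in the transition structure.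

What remains to be known is the energy: how large is the barrier, and where does the step finish? Both geometries and energies were obtained with a neural network potential, OrbMol v2. The potential approximates ωB97M-V with def2-TZVPD. Electronic energies were corrected by a small network trained on like steps at the potential's target DFT level. As for the convention, the scale is gas-phase electronic energy, from the complex of both partners. The calculation gives this step a 17.1 kcal/mol barrier. And the balance between the two sides? This step carries a 3.3 kcal/mol reaction energy, between the two end minima, the products staying together as one complex. A single conformer and arrangement of the partners was followed, and a lower one may exist. The electronic energies contain no zero-point energy, and a hydrogen moves in this step.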